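The reactant `C[Si](C)(C)c1cc[c:9](-[c:5]2[n:8][o:1][c:2](=O)[o:4]2)o1` carries two rings joined by a single bond: a furan ring with a trimethylsilyl group, and a five-membered ring of two carbons, one nitrogen and two oxygens. C9 and the carbon bearing the trimethylsilyl group both flank the furan oxygen. C9 is bonded to C5, whose ring neighbours are N8 and O4. C2 carries a carbonyl oxygen and sits between O4 and O1, and O1 is bonded to N8.

As drawn, the reaction is `C[Si](C)(C)c1cc[c:9](-[c:5]2[n:8][o:1][c:2](=O)[o:4]2)o1>>C[Si](C)(C)c1cc[c:9]([N:8]=[C:5]=[O:4])o1.O=[C:2]=[O:1]`. As drawn, from left to right, this step is a loss of carbon dioxide from a dioxazolone to an isocyanate (the Lossen type). C9-N8 is the new bond; C9-C5, N8-O1 and C2-O4 break.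

From the structures, N8-O1 would be the weakest link. The forecaster expected the path to begin with stretching of N8-O1, with C2-O4 loosening alongside it. The forecaster reasoned that the furan ring would be a good group to move from C5 to N8. It argued that the ring geometry held C9 close to N8, so that C9-N8 should start to form before C9-C5 gave way. A barrier in keeping with ring breakdown on gentle heating was expected. The saddle point was expected to be central and dominated by ring opening, with the move of the furan ring coming after it. The forecaster expected two distinguishable stages on a path with a single transition state.

What follows is electronic energy at B3LYP-D3(BJ)/def2-SVP in the gas phase wherever nothing else is named, with each barrier counted from the minimum at the reactant end of the path. Bond orders are Wiberg bond orders in the IAO basis.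

In the calculation, the bonds to look at are N8-O1 and C2-O4. 26% into the stretch of the path in which the bonds change, the electronic energy at B3LYP-D3(BJ)/def2-SVP in the gas phase stands at 37.7 kcal/mol above the minimum at the reactant end of the path; C9-N8 is 2.15 Å long (bond order 0.14), C9-C5 is 1.49 Å long (0.92), N8-O1 is 1.85 Å long (0.49), C2-O4 is 1.89 Å long (0.38).

Where does the transition state lie? The transition state lies at 32% of the stretch of the path in which the bonds change. On its place, the blind forecast that the transition state would be central holds: judged by how far the bond changes have come, the transition state is central.

For this saddle point the calculation gives a 39.1 kcal/mol barrier in electronic energy above the minimum at the reactant end of the path at B3LYP-D3(BJ)/def2-SVP in the gas phase. Beside it stands a 42.8 kcal/mol barrier in electronic energy above the minimum at the reactant end of the path at ωB97M-V/def2-TZVP//B3LYP-D3(BJ)/def2-SVP in the gas phase. The blind forecast of 31.0 kcal/mol for the barrier in electronic energy above the minimum at the reactant end of the path at B3LYP-D3(BJ)/def2-SVP in the gas phase was 8.1 kcal/mol too low.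

Do the bonds change together or one after the other? Along the path N8-O1 changes before C9-N8, and along the path C2-O4 changes before C9-C5. For the pair of bonds at C9, the blind forecast that C9-N8 would change before C9-C5 along the path stays open: the calculation does not settle it. The forecast that the path would run in two stages does not hold: the path has a single stage.

The bonds to look at next are C9-N8 and C9-C5. 98% into the stretch of the path in which the bonds change, the electronic energy at B3LYP-D3(BJ)/def2-SVP in the gas phase stands at 18.5 kcal/mol below the minimum at the reactant end of the path; C9-N8 is 1.42 Å long (bond order 0.96), C9-C5 is 2.00 Å long (0.10), N8-O1 is 2.71 Å long (0.00), C2-O4 is 2.55 Å long (0.01). The point at 98% of that stretch is not the path's end: its energy stands 29.3 kcal/mol above the minimum at the product end of the path. The step as a whole has a reaction energy in electronic energy between the minima at the two ends of the path at B3LYP-D3(BJ)/def2-SVP in the gas phase that comes to -47.8 kcal/mol.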